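What exactly changes in this bridged ketone when it gives off carbon monoxide, and how high is the barrier for that step?

Let us take the drawing as our starting point: `C[C:2]1=[C:7](CC#N)[C@H:1]2CC[C@@H:5]1[C:4]2=[O:9]>>C[C:2]1=[CH:5]CC[CH:1]=[C:7]1CC#N.[C-:4]#[O+:9]`.

As drawn, from left to right, this step is a cheletropic loss of carbon monoxide from a cyclic ketone to a diene.

Begin with the neighbours of the reacting atoms in the reactant. The carbonyl carbon C4 carries O9 and is bonded to two further atoms, C1 and C5. Those two are the bridgehead carbons, and each bears one hydrogen. Besides C4, C1 is bonded to C7 and to a methylene group, while C5 is bonded to C2 and to a second methylene group, and the two methylene groups are joined to each other. C2 and C7 share the double bond of the reactant. C2 bears a methyl group. C7 bears a cyanomethyl group, whose methylene carbon stands between the ring and the cyano group.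

Three bridges therefore link C1 and C5: C4 alone, the pair C7 and C2, and the two methylene groups. The bicyclic skeleton has seven ring atoms. Leave out C4 and a six-membered ring remains.

Now the bonds. Two bonds break, C1-C4 and C5-C4, and these are the only links between the carbonyl group and the ring. C4 and O9 depart as carbon monoxide, drawn with a triple bond between them, a formal negative charge on C4 and a formal positive charge on O9. In the ring, C1-C7 rises to a double bond, C2-C5 rises to a double bond, and C7-C2 drops to a single bond.

What is new in the product is a six-membered ring with two double bonds joined through C7-C2, and C1 and C5 now each bear one hydrogen on a doubly bonded carbon. The two stereocentres of the reactant are gone.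

Both barriers count from the reactant at its lowest located minimum, at B3LYP-D3(BJ)/def2-SVP, with geometries and harmonic frequencies of that level, as an ideal gas at 298.15 K and 1 atm; in this class one molecule passes through the saddle point.

Added here are the changes in zero-point energy and thermal enthalpy and the entropy term, which is minus the temperature times the change in entropy.

36.1 kcal/mol in electronic energy, 33.1 kcal/mol in free energy: a correction of -3.0 kcal/mol.

By itself the entropy term is -0.9 kcal/mol: on one molecule's way to the saddle point, translation and nearly all rotation stay as they were.

Four in five of 383 counted reactions of the class show a correction from -3.6 kcal/mol to -2.4 kcal/mol, median -3.0 kcal/mol; here it lies inside that range.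

Taking 3.0 kcal/mol off the electronic barrier of each of these reactions gave the one in free energy to within 0.6 kcal/mol in at least four cases in five: the margin to keep.

For this reaction the median correction gives 33.1 kcal/mol, the computed barrier 33.1 kcal/mol: a gap of 0.0 kcal/mol, inside the margin.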